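Student: How high is the barrier when `NC(=O)CNN=O` closes to a three-membered ring, and what does the transition state look like?

Tutor: Let me begin with what a forecaster thought on seeing nothing but the drawn structures. The forecaster pictured a single exchange of bonds among four atoms with no intermediate. Here is the reaction with its labels: `O=[N:4][NH:2]C[C:5](=O)[NH2:9]>>O=[C:5]1C[NH:2]1.O=[N:4][NH2:9]`. As drawn, N2 carries the nitroso nitrogen N4 and sits one methylene group away from the amide carbon C5, which carries the amino nitrogen N9. The bond N2-C5 forms and closes the small ring, the bond C5-N9 breaks, the bond N2-N4 breaks, and the bond N9-N4 forms. The products are `O=C1CN1` and `NN=O`.

From there the forecaster argued toward the barrier. It reasoned that the amide carbon should be a reluctant partner for attack, since the lone pair of its nitrogen was thought to be shared with the carbonyl group. The forecaster assumed that this sharing would have to be given up as N9 departs. It reasoned that N2 would be a weak attacker, because the nitroso group should draw on its lone pair. The forecaster judged that the three-membered ring with a carbonyl carbon in it would be costly to build, and that the four-cornered arrangement would force poor angles at each corner. It thought that the new nitrosamine would give back only some of the cost. The forecaster concluded that the reaction should run against the energy gradient, and that the transition state should therefore look like the products. It expected C5-N9 to be stretched a good way and N2-C5 to be fairly short already.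

Now to the calculation, and geometry comes before energy. The reacting atoms form a ring of four atoms at the saddle point, which has a single imaginary frequency of 339i cm-1. For the ring-closing bond the optimised structure has an N2-C5 distance of 1.49 Å at the transition state, against an N2-C5 distance of 1.34 Å at the product end of the path. On that length, the blind forecast of 1.75 Å for N2-C5 at the transition state came out 0.26 Å too long. The amide bond starts from a C5-N9 distance of 1.36 Å at the reactant end of the path, and at the saddle point one finds a C5-N9 distance of 1.66 Å at the transition state. The forecast of 1.95 Å for C5-N9 came out 0.29 Å too long. The nitroso transfer completes the four-membered array, with an N2-N4 distance of 2.34 Å and an N9-N4 distance of 1.69 Å.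

How far has each bond come? A convention is needed here: by bond order is meant the Wiberg bond order in the IAO basis, by charge the IAO charge, at B3LYP-D3(BJ)/def2-SVP. On that measure N2-N4 stands at 86% of its change in bond order at the transition state, and N2-C5 stands at 69% of its change in bond order. For the other two, N9-N4 stands at 55% of its change in bond order, while C5-N9 stands at 50% of its change in bond order. Within the pairs that share an atom, at the transition state, C5-N9 is less advanced than N2-C5, and at the transition state, N9-N4 is less advanced than N2-N4. Over the whole set, the four forming and breaking bonds have made 65% of their change in bond order on average at the transition state. As to where the saddle point lies along the path, the blind forecast that the transition state would be late holds: the saddle point is late.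

The motion along the imaginary mode can be divided among the same bonds: of the stretching of the four forming and breaking bonds in the imaginary mode, C5-N9 makes up 49%, and of the stretching of the four forming and breaking bonds in the imaginary mode, N9-N4 makes up 40%.

That leaves your question about the height. A word on how energies are counted: barriers are counted from the minimum at the reactant end of the path; unless something else is named they are given in electronic energy, in the gas phase, at ωB97M-V/def2-TZVP//B3LYP-D3(BJ)/def2-SVP. Between the two ends the calculation finds a reaction energy in electronic energy between the minima at the two ends of the path at ωB97M-V/def2-TZVP//B3LYP-D3(BJ)/def2-SVP in the gas phase that comes to 48.6 kcal/mol. The climb to the saddle point is a barrier in electronic energy above the minimum at the reactant end of the path at ωB97M-V/def2-TZVP//B3LYP-D3(BJ)/def2-SVP in the gas phase that comes to 89.8 kcal/mol. Regarding that height, the blind forecast of 52.0 kcal/mol for the barrier in electronic energy above the minimum at the reactant end of the path at ωB97M-V/def2-TZVP//B3LYP-D3(BJ)/def2-SVP in the gas phase came out 37.8 kcal/mol too low.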